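`[CH:1]#[N+:9][O-:4].C[CH:3]=[O:8]`

One group is all that separates the two reactions: the hydrogen on C1 of `C#[N+][O-]` is replaced by a methyl group in `CC#[N+][O-]`. The other molecule is the same in both, `CC=O`, and the hydrogen member runs as `[CH:1]#[N+:9][O-:4].C[CH:3]=[O:8]>>C[C@@H:3]1[O:4][N:9]=[CH:1][O:8]1`. Read the drawing with care. C1-O8 forms at C1, O4-C3 forms at the oxygen of the same molecule, and a ring of five atoms closes through C1, N9, O4, C3 and O8. The methyl group sits on an atom that gains a bond.

What has to be known? Does the group alter the barrier at all, and in which direction? Does it disturb the balance between the two new bonds? Does it alter where the step ends?

Any barrier needs its terms stated: the level is ωB97M-V/def2-TZVP//B3LYP-D3(BJ)/def2-SVP in the gas phase, the energies are given in electronic energy and a barrier is counted from the separated molecules, unless something else is named. On the barrier itself, from the hydrogen member to the methyl member the barrier in electronic energy above the separated molecules at ωB97M-V/def2-TZVP//B3LYP-D3(BJ)/def2-SVP in the gas phase goes down by 4.3 kcal/mol, from 14.9 kcal/mol to 10.6 kcal/mol.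

How much does that one comparison tell? It names the height of the saddle point and leaves open what the atoms are doing there. The next thing to be known concerns the bonds at that point, and it needs a measure: the bond orders are of Wiberg's kind, in the IAO basis, at B3LYP-D3(BJ)/def2-SVP. The group stands on C1. The bond to ask about is C1-O8, and beside it O4-C3. The reference case comes from the carbon that carries hydrogen: at the transition state of the hydrogen member, C1-O8 and O4-C3 are about equally far along. Across the pair, the calculation finds that the two members are about the same in the mean share of their change in bond order that the two forming bonds have made, the share of its change in bond order that C1-O8 has made and the share of its change in bond order that O4-C3 has made, all at the transition state.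

How evenly do the two new bonds change within each member? The synchronicity at the transition state of the methyl member, 0.91, is smaller than that at the transition state of the hydrogen member, 0.98. And where on the path does each saddle point stand? The transition state is early in both members.

One question remains, the end of the step. In each product the ring is closed, C1-N9 drops to a double bond and O8-C3 drops to a single bond. What energy separates the two sides? The reaction energy in electronic energy between the separate, relaxed molecules of the two sides at ωB97M-V/def2-TZVP//B3LYP-D3(BJ)/def2-SVP in the gas phase for the hydrogen member, -39.8 kcal/mol, is higher than that for the methyl member, -42.0 kcal/mol.

Last, does the gap between the barriers hang on the method? Taken at the level of the geometries, the barrier in electronic energy above the separated molecules at B3LYP-D3(BJ)/def2-SVP in the gas phase for the hydrogen member, 13.1 kcal/mol, is higher than that for the methyl member, 9.3 kcal/mol.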